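The reaction `COC/[C:2]([CH:8]=[CH2:7])=[CH:6]/[C:1](C)=[C:5]=O>>COC[C:2]1=[CH:8][CH2:7][C:5](=O)[C:1](C)=[CH:6]1` has one bond to be made, C5-C7, and the drawing marks none as broken. The step drawn here, read from left to right, is a six-electron ring closure of a dienylketene to a cyclohexa-2,4-dienone. The reactant `[CH2:7]=[CH:8]/[C:2](=[CH:6]\[C:1](C)=[C:5]=O)COC` holds an open chain of six carbons, running C7, C8, C2, C6, C1, C5, with C5 as the central carbon of the ketene unit, double-bonded to oxygen on one side and to C1 on the other. C7 is the methylene end of the vinyl group and bears two hydrogens. C8 carries one hydrogen, and so does C6. C2 carries the methoxymethyl group and C1 a methyl group. The two chain ends, C5 and C7, are the atoms that join. Along the chain, C5-C1 drops to a single bond, C1-C6 rises to a double bond, C6-C2 drops to a single bond, C2-C8 rises to a double bond, and C8-C7 drops to a single bond. The product `COC[C:2]1=[CH:8][CH2:7][C:5](=O)[C:1](C)=[CH:6]1` is a six-membered carbon ring in which C5 is a ring ketone carbon bonded to C1 and C7, and C7 is a ring methylene. Counted from the reactant at its lowest located minimum: electronic energies, gas phase, geometries from B3LYP-D3(BJ)/def2-SVP throughout. Between B3LYP/def2-SVP and B3LYP-D3(BJ)/def2-SVP this step's barrier moves by -0.9 kcal/mol: from 10.7 kcal/mol to 9.8 kcal/mol. Of its class 115 steps are computed alike: for them that move has a median of -2.0 kcal/mol, and eight of ten lie between -3.6 kcal/mol and -1.0 kcal/mol: this step lies over the upper end of that span. What to allow for on a next step of this class computed alike: 1.6 kcal/mol around the barrier at B3LYP/def2-SVP with the class's median added, as in eight of ten or more of these steps. This step's own barriers, 10.7 kcal/mol at B3LYP/def2-SVP and 9.8 kcal/mol at B3LYP-D3(BJ)/def2-SVP, differ by 0.9 kcal/mol; once the median is added the distance is 1.1 kcal/mol (the sum: 8.7 kcal/mol): within the allowance; here the barrier at B3LYP/def2-SVP taken as it is lies nearer than the sum; the allowance is the longer of the span's two sides from the median, so a step beyond the end nearer the median can still lie within the allowance. This step belongs to the 115 steps counted.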